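Notes to self, one step: `CC(=O)[N-:6][N+:1](C)=[CH2:2].C[C:9]#[CH:8]>>CC(=O)[N:6]1[N:1](C)[CH2:2][CH:8]=[C:9]1C`. The step drawn here, read from left to right, is a 1,3-dipolar cycloaddition of an azomethine imine to an alkyne.

Bonds to make: C2-C8 and N6-C9. Nothing gets cut outright. Two bonds lose order: C2-N1 drops to a single bond, and C8-C9, a triple bond in the alkyne, becomes a double bond.

Left-hand molecule: an open chain built around two bonded nitrogens. N6 carries the formal negative charge and an acetyl group, which is a carbonyl carbon bearing a doubly bonded oxygen and a methyl group. N1 carries the formal positive charge and a methyl group, and it is doubly bonded to C2. C2 is a methylene end with two hydrogens on it. The reacting ends of the three-atom unit are therefore C2 and N6, with N1 between them.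

Right-hand molecule: propyne. C8 is the terminal carbon and bears one hydrogen. C9 is the internal carbon and bears a methyl group.

Pairing as drawn: C2 goes to C8, the end with the hydrogen, and N6 goes to C9, the end with the methyl group. The two molecules join into one and no atom is lost.

New in the product: a five-membered ring of N6, N1, C2, C8 and C9, with both formal charges gone. N6 now bears the acetyl group and two ring bonds, C2 is a ring methylene, and the ring double bond joins C8, with its hydrogen, to C9, with its methyl group.

Gas phase, electronic energies, barriers from the separated molecules; the geometries come from B3LYP-D3(BJ)/def2-SVP. From M06-2X/def2-TZVP to ωB97M-V/def2-TZVP this step's barrier goes from 14.5 kcal/mol to 14.0 kcal/mol: by -0.5 kcal/mol. That move has a median of -0.8 kcal/mol in its class (53 steps computed alike) and runs from -1.3 kcal/mol to -0.4 kcal/mol in eight of ten: this step lies inside that span. A next step of this class computed alike: its barrier at M06-2X/def2-TZVP plus the class's median, give or take 0.5 kcal/mol, is what to expect at ωB97M-V/def2-TZVP: it held in eight of ten or more of these steps. For this step too the sum came within the allowance: 13.7 kcal/mol, 0.3 kcal/mol from its barrier at ωB97M-V/def2-TZVP; without the median added the miss is 0.5 kcal/mol; this step is one of the 53 steps counted.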